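`C[N+:1]([CH-:7][C:6](C1CCC1)=[CH2:3])=[CH2:2]>>C[N:1]1[CH:7]=[C:6](C2CCC2)[CH2:3][CH2:2]1`

`CC(C)(C)O[C:6](=[CH2:3])[CH-:7][N+:1](C)=[CH2:2]>>CC(C)(C)O[C:6]1=[CH:7][N:1](C)[CH2:2][CH2:3]1`

The pair shown is made of two reactions of a single class: from left to right as drawn, a 1,5-electrocyclisation of a C-vinyl azomethine ylide each time.

The cyclobutyl member and the tert-butoxy member share the same five reacting atoms, N1, C2, C3, C6 and C7, and the same connections among them on the left-hand side: C2 is double-bonded to N1, N1 is bonded to C7, C7 to C6, and C6 is double-bonded to C3. Each left-hand side is an open chain with two methylene ends, C2 and C3, that are unbonded to each other, a formal positive charge on N1 and a formal negative charge on C7. Each right-hand side is a neutral five-membered ring containing one nitrogen. The new bond is C2-C3, which closes that ring. No connection between two atoms is lost: N1-C2 drops to a single bond, C6-C3 drops to a single bond, and C7-C6 rises to a double bond. Both formal charges are gone. The changed group is the substituent on C6: a cyclobutyl ring joined through one of its carbons in the cyclobutyl member, and a tert-butoxy group joined through its oxygen in the tert-butoxy member. On both sides the group stands directly on C6, an atom whose bonds change, and C3 and C7 are the neighbours of that atom.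

Either member's reaction energy is a difference between the reactant and the product, each at its lowest located minimum: right-hand side less left-hand side; lower means further towards the negative; at 1.0 kcal/mol or less apart, two reaction energies are too close to call; the structures of reactants and products were optimised once, at B3LYP-D3(BJ)/def2-SVP, and their harmonic frequencies come from that level too; the reaction energies compared come from the single level B3LYP-D3(BJ)/def2-SVP, for the gas phase; each free energy is that of ideal gases at 1 atm and 298.15 K.

The cyclobutyl member's reaction energy in electronic energy amounts to -39.6 kcal/mol, the tert-butoxy member's to -35.6 kcal/mol, so that the cyclobutyl member lies 4.0 kcal/mol lower.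

The reaction energies in free energy are -36.8 kcal/mol (the cyclobutyl member) and -32.8 kcal/mol (the tert-butoxy member): a difference of 4.0 kcal/mol, and the cyclobutyl member lies lower.

The difference, the tert-butoxy member's reaction energy less the cyclobutyl member's, is itself a reaction energy: that of a formal exchange, the tert-butoxy member's reaction run forwards and the cyclobutyl member's run backwards.

The step from electronic energy to free energy changes the reaction energy of the cyclobutyl member by +2.8 kcal/mol and that of the tert-butoxy member by +2.8 kcal/mol: the difference stays at +4.0 kcal/mol, the same to the tenth.

In this class, where 122 pairs of 78 reactions are counted, signs aside, the median is 2.7 kcal/mol for a reaction energy's shift and 0.3 kcal/mol for a difference's change, and 0.9 kcal/mol bounds the change in eight pairs out of ten; 107 pairs can be ranked in electronic energy, and in free energy the ranking is unchanged in 100, reversed in none and lost, as too close, in 7; this pair is part of that count.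

On a further pair from this class, no correction is applied: the difference in electronic energy is taken over in free energy, and eight times out of ten that misses by 0.9 kcal/mol or less; of the 107 ranked pairs the ranking survives in 100; single reaction energies are shifted at least twice as much, 2.7 kcal/mol against 0.3 kcal/mol in the median; agreement between the two settings is counted; the accuracy of the harmonic treatment is a separate matter.

The rule holds exactly here: the difference is the same to the tenth at both settings; in electronic energy as in free energy, the lower reaction energy belongs to the cyclobutyl member.

How often such an estimate holds was counted on some computed cases of the class; for further cases it may hold less often.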